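Which bonds change in the step `N#CC[N:2]=[N+:9]=[N-:1].CO[C:5](C)=[CH2:3]>>CO[C@:5]1(C)[N:1]=[N:9][N:2](CC#N)[CH2:3]1`, and what barrier does the calculation give for it?

The azide carries a cyanomethyl group on N2: a methylene joins N2 to the cyano group. N9, in the middle of the azide chain, has the formal positive charge. N1, at the free end, has the formal negative charge and is bonded to N9 alone. On the alkene, C5 bears a methoxy group and a methyl group, while C3 is a methylene end with two hydrogens.

As drawn, from left to right, this step is a 1,3-dipolar cycloaddition of an azide to an alkene.

The two ends of the azide chain meet the two ends of the carbon-carbon double bond. N2, the substituted nitrogen, forms a new bond to C3, the methylene end. N1, the unsubstituted nitrogen, forms a new bond to C5, the carbon with the methoxy group. C3-C5 drops to a single bond, and N2-N9 drops to a single bond. The bond between N9 and N1 is drawn double on each side of the arrow. The cyano, methoxy and methyl groups keep their drawn bonds, and none of these stands among the bonds that change.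

The product has a new five-membered ring, running N1, N9, N2, C3, C5 and closed by N2-C3 and N1-C5. C5 now bears N1, C3, the methoxy group and the methyl group, and is drawn as a stereocentre of one configuration. N2 bears N9, C3 and the cyanomethyl group, and the product is drawn with no formal charges.

The geometries come from B3LYP-D3(BJ)/def2-SVP; the barriers, electronic energies in the gas phase, count from the separated molecules. 27.8 kcal/mol at M06-2X/def2-TZVP, 25.4 kcal/mol at ωB97M-V/def2-TZVP: this step's barrier moves by -2.4 kcal/mol between the two. Over 443 steps of the class, computed alike, that change has a median of -2.4 kcal/mol; its middle eight tenths run from -2.7 kcal/mol to -1.9 kcal/mol: this step lies inside that span. Add the class's median to a barrier at M06-2X/def2-TZVP: in eight of ten or more of these steps the sum lay within 0.5 kcal/mol of the barrier at ωB97M-V/def2-TZVP; on a next step of the class allow for as much. Held against this step: the sum, 25.4 kcal/mol, lies 0.0 kcal/mol from the barrier at ωB97M-V/def2-TZVP, 25.4 kcal/mol: inside the allowance.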